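In `C[C:5](=O)[O:6]/[CH:3]=[CH:4]\[CH:9]=[N:2]\CC#N>>C[C:5](=O)[N:2](CC#N)/[CH:9]=[CH:4]\[CH:3]=[O:6]`, N2-C5 has to be made and O6-C5 has to be broken: what stands on each side of this step, and what does the calculation say about it?

As drawn, from left to right, this step is a 1,5-shift of an acyl group from oxygen to nitrogen.

Take the left side of the arrow. The reactant is a neutral open chain with a different functional group at each end. One end is an enol ester: C5 is the carbonyl carbon of an acetyl group, and O6 is the ester oxygen that joins this group to the vinyl carbon C3. The other end is an imine: N2 is doubly bonded to C9 and carries a cyanomethyl group. Three carbons, C3, C4 and C9, link O6 to N2.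

The product on the right is again a neutral open chain, now an amide at one end and an aldehyde at the other. C5 is the carbonyl carbon of the amide, with N2 as its nitrogen, and O6 is the aldehyde oxygen on C3. Along the chain between them, the drawing assigns the double bonds anew. C3-O6 rises to a double bond and C4-C3 drops to a single bond. C9-C4 rises to a double bond and N2-C9 drops to a single bond. The nitrogen N2 thus stands bonded to three carbons: C5, C9 and the carbon of the cyanomethyl group.

Geometries, harmonic frequencies and energies are all computed at B3LYP-D3(BJ)/def2-SVP in the gas phase; each reaction energy is the difference between the reactant and the product, each at its lowest located minimum: what the product side has, less what the reactant side has; throughout this class one molecule becomes another; 298.15 K, every species an ideal gas at 1 atm.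

This step has an electronic reaction energy of -5.3 kcal/mol; in free energy it stands at -3.7 kcal/mol: a correction of +1.6 kcal/mol.

+1.4 kcal/mol is the entropy term by itself: with the count of molecules unchanged, translation carries over and rotation nearly so; beside the entropy term stands +0.2 kcal/mol of zero-point energy and thermal enthalpy.

Class aside, over 14,077 computed steps in which one molecule becomes another, none larger than 26 non-hydrogen atoms, the median correction is 0.0 kcal/mol, four in five from -1.7 kcal/mol to +2.8 kcal/mol; so a step of no known class is estimated by its electronic reaction energy unchanged, with 2.8 kcal/mol as the margin.

Set apart as this class, 156 counted steps show a median correction of +1.4 kcal/mol, with +0.5 kcal/mol to +2.4 kcal/mol for four in five; this step lies inside that range.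

The reaction energy in free energy of a further step of this class is estimated by its electronic reaction energy plus 1.4 kcal/mol, the margin being 1.0 kcal/mol, that range's farthest reach from its median; the margins told here describe the correction's spread, not the reaction energy's accuracy.

Here the rule by the count of molecules leaves -5.3 kcal/mol as it stands, and the calculation gives -3.7 kcal/mol: a gap of 1.6 kcal/mol, inside that rule's margin of 2.8 kcal/mol.

The class's rule, worked likewise: -5.3 kcal/mol plus 1.4 kcal/mol gives -3.9 kcal/mol, 0.2 kcal/mol from the computed -3.7 kcal/mol, inside the class's margin of 1.0 kcal/mol; of the two the class's rule lands nearer.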